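Where between the separate molecules and the ring product does the saddle point of this step lie? I start from the drawing, and the reaction as drawn is `CCC[C:7]#[N+:1][C-:4](C)C.c1coc([C:9]#[N:6])n1>>CCC[C:7]1=[N:1][C:4](C)(C)[N:6]=[C:9]1c1ncco1`. As drawn, from left to right, this step is a 1,3-dipolar cycloaddition of a nitrile ylide to a cyano group. In what follows, partner A is `CCC[C:7]#[N+:1][C-:4](C)C`, which bears N1, C4 and C7, and partner B is `[N:6]#[C:9]c1ncco1`, which bears N6 and C9.

Now the atoms themselves. C7 carries a propyl chain and a triple bond to N1, and N1 bears the formal plus charge. C4 sits on N1, carries two methyl groups and bears the formal minus charge. In partner B, C9 stands on a ring that holds oxygen and nitrogen, and it has a triple bond to N6. Two bonds form, C7-C9 and C4-N6. C9-N6 and N1-C7 are each triple on the left of the arrow and double on the right. The product holds a new five-membered ring.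

That leaves plain questions for the chemist reading the result. How close are the partners at the saddle point, and do the two new bonds grow at one pace? Which partner gives electrons? What does it cost to bend each one into shape? How high is the climb, and where does it end?

The optimised saddle point has a single imaginary frequency of 42i cm-1. Its geometry shows C7-C9 at 2.63 Å and C4-N6 at 2.88 Å at the transition state. For scale, the product end has C7-C9 at 1.50 Å at the product end of the path and C4-N6 at 1.47 Å.

Bonding comes next, and by bond order is meant the Wiberg bond order in the IAO basis, by charge the IAO charge, at B3LYP-D3(BJ)/def2-SVP. Of the two new links, the bond order of C7-C9 at the transition state, 0.09, and that of C4-N6, 0.04, are about the same. The old framework at the saddle point keeps a C9-N6 bond order of 2.74 at the transition state and an N1-C4 bond order of 1.57. Across the new links, on average the two forming bonds stand at 7% of their change in bond order. As for the place of the saddle point on the path, the transition state is early.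

As for the electrons, partner A has given up 0.11 e of charge at the transition state, and partner B has taken up 0.11 e of charge at the transition state.

Energies come next, and unless the sentence names something else, read every energy as electronic energy with zero-point energy at ωB97M-V/def2-TZVP on geometries from B3LYP-D3(BJ)/def2-SVP in the gas phase and every barrier as measured from the separated molecules. What is the price of bending the partners? The electronic distortion energy of partner A at B3LYP-D3(BJ)/def2-SVP in the gas phase, 1.6 kcal/mol, and that of partner B, 2.5 kcal/mol, are about the same. Against that bill stands an electronic interaction energy of -9.6 kcal/mol between the two distorted partners at the transition state at B3LYP-D3(BJ)/def2-SVP in the gas phase.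

Now the climb itself. The calculation gives a barrier of -2.6 kcal/mol at ωB97M-V/def2-TZVP//B3LYP-D3(BJ)/def2-SVP in the gas phase, in electronic energy with zero-point energy, above the separated molecules. The saddle point also carries a barrier of 4.4 kcal/mol at ωB97M-V/def2-TZVP//B3LYP-D3(BJ)/def2-SVP in the gas phase, in electronic energy with zero-point energy, above the complex of the two partners. The minus sign means that the saddle point lies below the separated molecules, which first bind to a complex 7.0 kcal/mol below them. Once the ring has closed, the step ends with a reaction energy of -68.9 kcal/mol at ωB97M-V/def2-TZVP//B3LYP-D3(BJ)/def2-SVP in the gas phase, in electronic energy with zero-point energy, between the separate, relaxed molecules of the two sides.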